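Start at the reactant end of the path, where no bond has begun to change and each molecule still has the bonds it is drawn with. One molecule is `[CH:2]#[N+:1][O-:8]`, a three-atom chain. C2 carries a hydrogen and is triply bonded to N1. N1 has a formal positive charge and is singly bonded to O8, which has a formal negative charge. The other molecule is `COC(=O)[C:9]#[N:7]`, a methyl ester whose carbonyl carbon holds a cyano group. C9 is the cyano carbon, and N7 is the cyano nitrogen at the end of the molecule. The step as drawn is `[CH:2]#[N+:1][O-:8].COC(=O)[C:9]#[N:7]>>COC(=O)[c:9]1[o:8][n:1][cH:2][n:7]1`. As drawn, from left to right, this step is a 1,3-dipolar cycloaddition of a nitrile oxide to a nitrile.

Reading the drawing as I would read any ring synthesis, I look for what gets joined to what. Two bonds form, C2-N7 and O8-C9. The carbon end of the nitrile oxide goes onto the cyano nitrogen, and its oxygen end goes onto the cyano carbon. Nothing is lost from either molecule: every atom of both reactants ends up in the product. C2-N1 and N7-C9 are triple bonds in the reactants, and in the product neither is triple. N1 stays joined to O8, and neither of these atoms has a formal charge in the product.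

The product is `COC(=O)[c:9]1[o:8][n:1][cH:2][n:7]1`, a five-membered ring of two carbons, two nitrogens and one oxygen. Going round it from C9, the atoms are O8, N1, C2 and N7, and then C9 again.

Next, what each reacting atom carries. C2 has its one hydrogen and keeps it in the ring, where it stands between N1 and N7. N1, O8 and N7 bear no group of their own. C9 carries the ester group, attached through the carbonyl carbon, and keeps it in the ring, where C9 stands between O8 and N7. The ester group is the one substituent on the reacting atoms apart from that hydrogen, and as drawn it passes through the step unchanged. Between the two ends of the path lies a saddle point, and there the reacting atoms C2, N1, O8, C9 and N7 form a ring of five atoms.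

Energies are electronic, at B3LYP-D3(BJ)/def2-SVP in the gas phase, counted from the complex of the two partners; how far a bond has come means the share made of its change in Wiberg bond order between the path's two ends. The step has a barrier of 16.6 kcal/mol and a reaction energy of -50.5 kcal/mol. The saddle point in numbers: C2-N7 1.96 Å (bond order 0.37) and O8-C9 2.31 Å (bond order 0.19). The 59 steps of its class, computed alike, have a median of 21% for how far the two forming bonds have come at the saddle point, and eight of ten lie between 19% and 23%; here it is 23% on the mean: this step lies at the upper edge of that span, within a point of its end. Up to a reaction energy of -52.5 kcal/mol, their median, these steps make up the more downhill half, with saddle points at a median of 20%; the other half at 22%: in this class the bonds have come less far at the saddle points of the more downhill steps; this step is of the less downhill half. Its class beside two others computed alike, in the order of their median reaction energies; each gives that median and the median of how far the bonds have come at the saddle points: this step's class, 59 steps: -52.5 kcal/mol, 21%; a transfer of two hydrogens from formic acid to a carbonyl group, drawn as one step, 131 steps: -17.1 kcal/mol, 42%; a [1,5]-sigmatropic hydrogen shift, 624 steps: -1.7 kcal/mol, 49%. A next step of this step's class has 2 points to allow for around the class's median: eight of ten or more of its steps keep within that; less far the more downhill that next step is.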